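`O=[S:2](=O)([NH:3][C@@H:9]1[CH2:10][N:5]([C:1](=[O:7])c2ccccc2)[CH2:6][CH2:8][CH2:4]1)C(C)C`

The part that moves is the saturated ring C9-C10-N5-C6-C8-C4, shown here with its substituents: `O=[S:2](=O)([NH:3][C@@H:9]1[CH2:10][N:5]([C:1](=[O:7])c2ccccc2)[CH2:6][CH2:8][CH2:4]1)C(C)C` The ring nitrogen N5 carries a benzoyl group through C1, whose carbonyl oxygen is O7, while C9 carries N3, which is bonded to the sulfonyl sulfur S2 and through it to an isopropyl group. What happens here is a piperidine ring passing out of its chair. From the chair the ring passes to a twist-boat. N3 on C9 is axial in the starting chair. A chair with an axial group need not be the lower of the ring's two chairs. Behind the coordinates and energies stands OrbMol v2, which is a neural network potential.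

The forecaster began with the carbon segment C4, C8 and C6, reasoning that the ring had to pass a half-chair-like region with one stretch of bonds nearly eclipsed, and that this segment, with its full set of hydrogens, would carry most of the torsional cost. An ordinary saturated ring of this size served the forecaster as the yardstick for both the barrier and the end energy. The forecaster then judged that the nearly flat amide nitrogen N5, which already eased the ring slightly and had fewer eclipsing partners, would trim both values a little, although the need to keep the amide plane conjugated, together with strain between the benzoyl group and C10 and C6, limited twisting around N5. The axial sulfonamide on C9 seemed to the forecaster to meet only hydrogens on its face, which made its penalty modest and promised a little relief as it moved toward a pseudo-equatorial-like position in the twist-boat. Against that, the forecaster saw the hydrogen on N3 reaching back to carbonyl oxygen O7 in a hydrogen-bonded ring that stabilised the start, reasoning that stretching this contact would raise the barrier while the flexible twist-boat might recover part of it. The forecaster therefore settled on a barrier slightly below the ordinary ring value and an end state at the lower edge of the ordinary range.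

The potential imitates ωB97M-V with def2-TZVPD. The total of the bond angles around N5 goes from about 355° in the chair to 348° at the saddle point and to about 350° in the twist-boat. At the transition state the tilt about N5-C1, counted from flat, comes to about 40°. N3-C9 turns as well on the way. Gas-phase electronic energy is meant, measured from the starting form. The climb from the chair crosses a barrier of 11.2 kcal/mol. The path began from one starting conformer. The end lies 4.1 kcal/mol above the start. That leaves 7.1 kcal/mol for the reverse step. This is the first leg of a ring inversion; the way on to the other chair was not computed. The guess for the barrier, 9.8 kcal/mol, proved 1.4 kcal/mol too low. For end minus start the forecast was 4.8 kcal/mol, 0.7 kcal/mol too high.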